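The forecaster could see the structures of the two molecules and of the product, the bonds that change, the level and the medium. It could see no number of the calculation: no energy, no length and no bond order. The step in front of it was `CC(=O)[C:3](C)=[N+:6]=[N-:8].c1cc([C:7]#[CH:9])co1>>CC(=O)[C@:3]1(C)[N:6]=[N:8][CH:9]=[C:7]1c1ccoc1`.

As drawn, from left to right, this step is a 1,3-dipolar cycloaddition of a diazo compound to an alkyne.

Partner A is `CC(=O)[C:3](C)=[N+:6]=[N-:8]`, which bears C3, N6 and N8, and partner B is `[CH:9]#[C:7]c1ccoc1`, which bears C7 and C9.

What does the drawing itself offer? C3 carries a methyl group and an acetyl group, and the chain runs on from C3 through N6 to the terminal N8. On the other molecule, C7 carries a furan ring and C9 carries a hydrogen. Two bonds form, C3-C7 and N8-C9, so a ring of five atoms closes, made up of C3, N6, N8, C9 and C7. In that ring C3-N6 drops to a single bond and C7-C9 drops to a double bond.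

What could be reasoned from this alone? The forecaster reasoned that the acetyl group would pull electron density out of the diazo unit. It reasoned that N8 would be the electron-poor end of the dipole and C3 the nucleophilic end. The forecaster argued that the furan ring would feed electron density into the triple bond. It expected donor character to gather at C9. The forecaster expected C3-C7 to be the shorter of the two forming bonds at the transition state and N8-C9 the longer. It pictured a central transition state. The forecaster judged the electronic match of the partners to be mild. It reasoned that the substituents at C3 would add to the cost. The forecaster inferred its barrier from those two points.

The calculation comes next, and the opening question is how many stages the path has. The path has a single stage, and the saddle point carries a single imaginary frequency of 454i cm-1.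

How long is the carbon-carbon contact at that saddle point? The optimised structure has C3-C7 measuring 2.36 Å at the transition state. The forecast of 2.25 Å for C3-C7 turned out 0.11 Å too short, which counts as a hit.

The contact between nitrogen and carbon on the opposite edge of the ring comes next. Here the optimised structure has N8-C9 measuring 2.09 Å. The forecast of 2.45 Å for N8-C9 turned out 0.36 Å too long. The forecast that C3-C7 would be the shorter of the two forming bonds at the transition state does not hold.

What lengths do these contacts reach in the finished ring? The computed product has C3-C7 measuring 1.51 Å at the product end of the path and N8-C9 measuring 1.41 Å.

How do the two contacts share the motion across the saddle point? C3-C7 makes up 49% of the stretching of the two forming bonds in the imaginary mode, and N8-C9 makes up 51% of the stretching of the two forming bonds in the imaginary mode.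

How far have the bonds travelled by then? Charges are IAO charges and bond orders are Wiberg bond orders in the IAO basis, at B3LYP-D3(BJ)/def2-SVP. The saddle point has C3-C7 with a bond order of 0.24 at the transition state and N8-C9 with a bond order of 0.37. The bonds of the old frame stand there as well, with C3-N6 with a bond order of 1.24, C7-C9 with a bond order of 2.45 and N6-N8 with a bond order of 2.24. In terms of progress, C3-C7 stands at 25% of its change in bond order, and N8-C9 stands at 32% of its change in bond order. On average the two forming bonds stand at 28% of their change in bond order. The blind forecast that the transition state would be central does not hold: the saddle point is early.

Which way does charge travel between the partners on the way up? Partner A has given up 0.05 e of charge at the transition state, and partner B has taken up 0.05 e of charge at the transition state.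

Now the frontier orbitals of the separate partners. The gap from the HOMO of partner B to the LUMO of partner A at B3LYP-D3(BJ)/def2-SVP, 4.4 eV, is smaller than the gap from the HOMO of partner A to the LUMO of partner B at B3LYP-D3(BJ)/def2-SVP, 5.9 eV.

The energies remain. The level is ωB97M-V/def2-TZVP//B3LYP-D3(BJ)/def2-SVP in the gas phase, the energies are given in electronic energy with zero-point energy and a barrier is counted from the complex of the two partners, unless something else is named.

Where does the path end? The step comes out with a -41.7 kcal/mol reaction energy in electronic energy with zero-point energy between the minima at the two ends of the path at ωB97M-V/def2-TZVP//B3LYP-D3(BJ)/def2-SVP in the gas phase.

What does it cost to bend each partner into the shape it has at the saddle point? The electronic distortion energy of partner B at B3LYP-D3(BJ)/def2-SVP in the gas phase, 11.5 kcal/mol, is smaller than that of partner A, 21.1 kcal/mol. Set against the attraction between the two bent partners, the 21.1 kcal/mol of electronic energy to distort partner A, the 11.5 kcal/mol of electronic energy to distort partner B and the electronic interaction energy of -19.2 kcal/mol between them add up to the barrier of 13.4 kcal/mol in electronic energy above the separated molecules at B3LYP-D3(BJ)/def2-SVP in the gas phase.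

The height of the climb is the final question. From the calculation comes a barrier that comes to 24.3 kcal/mol in electronic energy with zero-point energy above the complex of the two partners at ωB97M-V/def2-TZVP//B3LYP-D3(BJ)/def2-SVP in the gas phase. The blind forecast of 18.0 kcal/mol for the barrier in electronic energy with zero-point energy above the complex of the two partners at ωB97M-V/def2-TZVP//B3LYP-D3(BJ)/def2-SVP in the gas phase turned out 6.3 kcal/mol too low.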